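`COC(=O)c1ccc(/[C:6]([CH:5]=[CH2:2])=[CH:3]/[CH:4]=[C:8]=O)cc1`

Groups, straight off the drawing: an aryl ring with a methyl ester at its para position sits on C6, and that is the one substituent on the carbon chain beyond hydrogens and the ketene oxygen on C8. The step as drawn: `COC(=O)c1ccc(/[C:6]([CH:5]=[CH2:2])=[CH:3]/[CH:4]=[C:8]=O)cc1>>COC(=O)c1ccc([C:6]2=[CH:5][CH2:2][C:8](=O)[CH:4]=[CH:3]2)cc1`. The step drawn here, read from left to right, is a six-electron ring closure of a dienylketene to a cyclohexa-2,4-dienone.

Reactant, `[CH2:2]=[CH:5]/[C:6](=[CH:3]\[CH:4]=[C:8]=O)c1ccc(C(=O)OC)cc1`: an open chain of six carbons, in the order C2, C5, C6, C3, C4, C8. C2 is a methylene end, double-bonded to C5, and C5 bears one hydrogen. C6 bears no hydrogen; it is joined to C5, to the aryl ring and, by a double bond, to C3. C3 and C4 bear one hydrogen each. C4 is double-bonded to C8, the ketene carbon, which bears the oxygen and no hydrogen. So the two ends of the chain are C2, a methylene carbon, and C8, a ketene carbon.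

Now the changes, bond by bond. C8-C2 forms, and it is the one new bond of the step. C5-C2 drops to a single bond. C3-C6 drops to a single bond. C8-C4 drops to a single bond. C6-C5 rises to a double bond, and C4-C3 rises to a double bond. No atom leaves, and every hydrogen stays on the carbon that bore it. The ester group and the aryl ring stand outside all of these changes.

Product, `COC(=O)c1ccc([C:6]2=[CH:5][CH2:2][C:8](=O)[CH:4]=[CH:3]2)cc1`: new in it is a six-membered carbon ring. C8 is now a ring carbonyl carbon bonded to C2 and C4, C2 is a ring methylene, and the aryl ring with its ester sits on the ring at C6.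

Gas phase, electronic energies, barriers from the minimum at the reactant end of the path; the geometries come from B3LYP-D3(BJ)/def2-SVP. Between B3LYP-D3(BJ)/def2-SVP and ωB97M-V/def2-TZVP this step's barrier moves by +3.9 kcal/mol: from 6.8 kcal/mol to 10.7 kcal/mol. The 44 steps of its class computed alike show +3.8 kcal/mol in the median for that change, eight of ten between +3.3 kcal/mol and +3.9 kcal/mol: this step lies at the upper edge of that span. For a next step of this class computed alike: add the class's median to the barrier at B3LYP-D3(BJ)/def2-SVP and allow for 0.5 kcal/mol: so near the sum came to the barrier at ωB97M-V/def2-TZVP in eight of ten or more of these steps. On this step itself 6.8 kcal/mol with the median added gives 10.6 kcal/mol, 0.1 kcal/mol from the 10.7 kcal/mol at ωB97M-V/def2-TZVP: within that allowance.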